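The reaction as drawn is `[CH2:9]=[CH:5][CH:6]=[CH2:2].c1cc(C[CH:4]=[O:7])co1>>c1cc(C[C@@H:4]2[CH2:9][CH:5]=[CH:6][CH2:2][O:7]2)co1`, the addition of the diene `[CH2:9]=[CH:5][CH:6]=[CH2:2]` to the aldehyde `[O:7]=[CH:4]Cc1ccoc1`. The carbonyl carbon C4 bears a methylene arm that leads to the furan ring, and it is joined by C9-C4, a new bond. At the other end of the diene, C2-O7 forms and closes a ring of six atoms: O7, C4, C9, C5, C6 and C2. C5-C6 rises to a double bond, while C4-O7, C9-C5 and C6-C2 each drop to a single bond.

The methylthio member has the diene `[CH2:9]=[CH:5]/[CH:6]=[CH:2]/SC` and the same aldehyde. Its methylthio group replaces one hydrogen on C2, so the sulfur sits directly on an atom that gains a bond. C9 carries two hydrogens in both members.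

The forecaster reasoned that the diene would supply its occupied pi system to the empty pi orbital of the carbonyl. A sulfur lone pair on C2 should raise that occupied orbital and should enlarge the coefficient at C9. C9 would then be the terminus suited to attack the electrophilic carbon C4. The forecaster concluded that the methylthio member would have the lower barrier, and that the gap would be of the size usual for a strong donor at the favourable terminus.

The setting, unless another is named: electronic energy, ωB97M-V/def2-TZVP//B3LYP-D3(BJ)/def2-SVP, the gas phase, with a barrier measured from the separated molecules. The blind forecast that the methylthio member would have the lower barrier holds: the barrier in electronic energy above the separated molecules at ωB97M-V/def2-TZVP//B3LYP-D3(BJ)/def2-SVP in the gas phase for the methylthio member, 18.7 kcal/mol, is lower than that for the hydrogen member, 24.7 kcal/mol. As to the size of the gap, the blind forecast of 4.0 kcal/mol for the gap by which the methylthio member would lie below the other, both barriers taken in electronic energy above the separated molecules at ωB97M-V/def2-TZVP//B3LYP-D3(BJ)/def2-SVP in the gas phase, came out 2.0 kcal/mol too small, which counts as a hit. Computed for the one change on C2, the barrier in electronic energy above the separated molecules at ωB97M-V/def2-TZVP//B3LYP-D3(BJ)/def2-SVP in the gas phase of the methylthio member lies 6.0 kcal/mol below that of the hydrogen member.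

Bond orders are Wiberg bond orders in the IAO basis, at B3LYP-D3(BJ)/def2-SVP. The substituted terminus is the place to start. In the calculation, for C2-O7, the share of its change in bond order that C2-O7 has made at the transition state of the hydrogen member, 37%, is larger than that at the transition state of the methylthio member, 22%. For the bond at the other terminus, the share of its change in bond order that C9-C4 has made at the transition state of the hydrogen member, 48%, is smaller than that at the transition state of the methylthio member, 57%. Within the methylthio member, C9-C4 is further along than C2-O7 at the transition state of the methylthio member. Over both forming bonds, the calculation finds that the mean share of their change in bond order that the two forming bonds have made at the transition state of the hydrogen member, 42%, and that at the transition state of the methylthio member, 39%, are about the same. How evenly the two bonds change is a separate question: the synchronicity at the transition state of the hydrogen member, 0.87, is larger than that at the transition state of the methylthio member, 0.55. Placed on the path, the transition state of the hydrogen member is central, and the transition state of the methylthio member is early.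

The step ends in `C1=CC[C@@H](Cc2ccoc2)OC1` and in `CS[C@H]1C=CC[C@@H](Cc2ccoc2)O1`, and the reaction energy in electronic energy between the separate, relaxed molecules of the two sides at ωB97M-V/def2-TZVP//B3LYP-D3(BJ)/def2-SVP in the gas phase for the hydrogen member, -28.2 kcal/mol, and that for the methylthio member, -28.1 kcal/mol, are about the same.

Does the progress of C2-O7 at the transition state go along with the barrier here?

In this pair the lower barrier in electronic energy above the separated molecules at ωB97M-V/def2-TZVP//B3LYP-D3(BJ)/def2-SVP in the gas phase goes with the smaller share of its change in bond order that C2-O7 has made at the transition state.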